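Two new bonds have to be made in `O=C(C(F)(F)F)/[CH:4]=[S+:8]/[O-:1].CC(C)(C)[C:9]#[CH:7]>>CC(C)(C)[C:9]1=[CH:7][O:1][S:8][C@H:4]1C(=O)C(F)(F)F`: C4-C9 forms and O1-C7 forms. Of the bonds already present, C4-S8 drops to a single bond and C9-C7 drops to a double bond. C4 carries the carbonyl group with its trifluoromethyl group, C9 carries the tert-butyl group and C7 carries a hydrogen. The step drawn here, read from left to right, is a 1,3-dipolar cycloaddition of a sulfine (a thiocarbonyl oxide) to an alkyne. This sulfine has two forms, and this step starts from the one with the larger group on carbon across from the oxygen; its barrier and reaction energy count from that form alone. At the transition state the reacting atoms form a ring of five atoms, and the shape is s-trans: the oxygen of the non-reacting carbonyl group on C4 lies on the side of its bond to C4 away from the double bond C4-S8.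

How high is the climb from the two separated molecules to this saddle point? And what becomes of that height as the kind of energy or the method of calculation is exchanged? What follows is electronic energy at ωB97M-V/def2-TZVP on geometries from B3LYP-D3(BJ)/def2-SVP in the gas phase, with each barrier counted from the separated molecules, wherever nothing else is named. For the bare electronic energy, the calculation finds a barrier that comes to 24.9 kcal/mol above the separated molecules, in electronic energy at ωB97M-V/def2-TZVP//B3LYP-D3(BJ)/def2-SVP in the gas phase.

Zero-point energy is the first correction, and with it the step has a barrier that comes to 26.1 kcal/mol above the separated molecules, in electronic energy with zero-point energy at ωB97M-V/def2-TZVP//B3LYP-D3(BJ)/def2-SVP in the gas phase. Enthalpy comes next, with a barrier that comes to 25.5 kcal/mol above the separated molecules, in enthalpy at ωB97M-V/def2-TZVP//B3LYP-D3(BJ)/def2-SVP in the gas phase. Free energy then brings a barrier that comes to 39.8 kcal/mol above the separated molecules, in free energy (harmonic, 1 atm) at ωB97M-V/def2-TZVP//B3LYP-D3(BJ)/def2-SVP in the gas phase. The treatment of low modes after Grimme places the entropy of each vibration between that of a harmonic oscillator and that of a free rotor, closer to the rotor the softer the vibration, and keeps zero-point energy and enthalpy harmonic. Under this treatment the step has a barrier that comes to 40.1 kcal/mol above the separated molecules, in free energy (low modes after Grimme, 1 atm) at ωB97M-V/def2-TZVP//B3LYP-D3(BJ)/def2-SVP in the gas phase. The standard state is the remaining choice, and its change gives a barrier that comes to 37.9 kcal/mol above the separated molecules, in free energy (harmonic, 1 M) at ωB97M-V/def2-TZVP//B3LYP-D3(BJ)/def2-SVP in the gas phase. The same change under the treatment of low modes gives a barrier that comes to 38.2 kcal/mol above the separated molecules, in free energy (low modes after Grimme, 1 M) at ωB97M-V/def2-TZVP//B3LYP-D3(BJ)/def2-SVP in the gas phase.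

What does the method of calculation do on unchanged geometries? Keeping the structures of the saddle point and of the minima on both sides as B3LYP-D3(BJ)/def2-SVP gave them, the barrier in electronic energy above the separated molecules in the gas phase is 12.1 kcal/mol at B3LYP-D3(BJ)/def2-SVP, 21.1 kcal/mol at B3LYP-D3(BJ)/def2-TZVP, 12.3 kcal/mol at PBE0-D3(BJ)/def2-SVP, 18.6 kcal/mol at ωB97X-D/def2-SVP and 24.9 kcal/mol at ωB97M-V/def2-TZVP. Each method can also be read against the one that supplied the geometries. Set against B3LYP-D3(BJ)/def2-SVP, B3LYP-D3(BJ)/def2-TZVP//B3LYP-D3(BJ)/def2-SVP raises the barrier, counted from the separated molecules, by 9.0 kcal/mol; both barriers are in electronic energy in the gas phase. In the same comparison, set against B3LYP-D3(BJ)/def2-SVP, PBE0-D3(BJ)/def2-SVP//B3LYP-D3(BJ)/def2-SVP moves the barrier, counted from the separated molecules, by 0.2 kcal/mol: the two values count as about the same; both barriers are in electronic energy in the gas phase. Finally, set against B3LYP-D3(BJ)/def2-SVP, ωB97X-D/def2-SVP//B3LYP-D3(BJ)/def2-SVP raises the barrier, counted from the separated molecules, by 6.5 kcal/mol; both barriers are in electronic energy in the gas phase.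

The path ends at `CC(C)(C)[C:9]1=[CH:7][O:1][S:8][C@H:4]1C(=O)C(F)(F)F`, whose ring of five atoms runs through C4, S8, O1, C7 and C9. The step has a reaction energy that comes to -55.0 kcal/mol between the minima at the two ends of the path, in electronic energy at B3LYP-D3(BJ)/def2-SVP in the gas phase. The step also has a reaction energy that comes to -46.4 kcal/mol between the minima at the two ends of the path, in electronic energy at ωB97M-V/def2-TZVP//B3LYP-D3(BJ)/def2-SVP in the gas phase.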